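`O=[C:2]=[CH:7]F.N#Cc1cccc([CH:9]=[O:6])c1>>N#Cc1cccc([C@H:9]2[C@@H:7](F)[C:2](=O)[O:6]2)c1`

`O=[C:2]=[CH:7]Br.N#Cc1cccc([CH:9]=[O:6])c1>>N#Cc1cccc([C@@H:9]2[C@H:7](Br)[C:2](=O)[O:6]2)c1`

Read from left to right, both reactions drawn here are of one class: each is a [2+2] cycloaddition of a ketene with a carbonyl compound to a beta-lactone.

One change separates the two structures: the fluoro member has fluorine on C7 of the ketene, and the bromo member has bromine in that same spot. Everything else is shared. In both ketenes, C2 is the central carbon, double-bonded to C7 and to its own oxygen, while C7 is the end carbon, carrying one hydrogen and the halogen. The partner in both is the same aldehyde, a benzaldehyde with a cyano group meta to the formyl group. C9 is the formyl carbon and O6 its oxygen.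

Same bookkeeping for both members: two bonds form, C7-C9 and C2-O6. Nothing is drawn as breaking outright. C7-C2 drops to a single bond, and C9-O6 drops to a single bond. Note the position of the changed group: directly on C7, a reacting atom and one end of the new C7-C9 bond. The cyano group is further off, out on the aromatic ring, and its bonds stay as drawn. Each product is a beta-lactone, a four-membered ring of C2, C7, C9 and O6. C2 is the lactone carbonyl carbon, C7 carries the halogen, and C9 carries the cyanophenyl ring.

The barriers are told in electronic energy, in the gas phase; one set of geometries, from B3LYP-D3(BJ)/def2-SVP, serves both levels; at 1.0 kcal/mol or less a gap counts as too close to call; for either member a barrier is the height above the separated molecules.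

The barriers at B3LYP-D3(BJ)/def2-SVP are 7.9 kcal/mol for the fluoro member and 14.5 kcal/mol for the bromo member: the fluoro member has the lower one, by 6.6 kcal/mol.

The fluoro member's barrier stands at 10.4 kcal/mol and the bromo member's at 17.1 kcal/mol at B3LYP-D3(BJ)/def2-TZVP; the fluoro member's is the lower by 6.7 kcal/mol.

The barriers move by +2.5 kcal/mol for the fluoro member and by +2.6 kcal/mol for the bromo member between B3LYP-D3(BJ)/def2-SVP and B3LYP-D3(BJ)/def2-TZVP; taken as the bromo member's barrier less the fluoro member's, the gap is +6.6 kcal/mol at B3LYP-D3(BJ)/def2-SVP and +6.7 kcal/mol at B3LYP-D3(BJ)/def2-TZVP, a move of 0.1 kcal/mol.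

With 461 pairs of 357 reactions of this class counted, barriers move by 2.8 kcal/mol in the median, gaps by 0.4 kcal/mol, each taken without its sign; in eight of ten pairs the gap moves by 0.8 kcal/mol at most; the order that is called at B3LYP-D3(BJ)/def2-SVP, in 338 pairs, stands at B3LYP-D3(BJ)/def2-TZVP in 323, is turned round in none and is too close to call in 15; the count holds this pair too.

When a further pair of the class is taken up, what the gap is at B3LYP-D3(BJ)/def2-SVP serves as the estimate at B3LYP-D3(BJ)/def2-TZVP, and 0.8 kcal/mol is what eight of ten keep within; the barriers themselves move at least twice as far: 2.8 kcal/mol in the median against 0.4 kcal/mol; these numbers leave aside how near either level comes to the truth.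

With 0.1 kcal/mol, the move of this pair's gap lies within the 0.8 kcal/mol that eight of ten keep; the fluoro member has the lower barrier at B3LYP-D3(BJ)/def2-SVP and at B3LYP-D3(BJ)/def2-TZVP alike: the order holds.

How often such an estimate holds was counted on some computed cases of the class; for further cases it may hold less often.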